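Before any number, what does the drawing itself establish? Here is the step: `CC(=O)O/[CH:5]=[CH:4]/[C:7](C)=[CH2:3].O=C[CH:9]=[CH2:2]>>CC(=O)O[C@@H:5]1[CH:4]=[C:7](C)[CH2:3][CH2:2][C@H:9]1C=O`. Take the reacting atoms one at a time. C5 carries the ester group through its oxygen, and its neighbour C4 carries only hydrogen. C7 carries a methyl group. C3 is a methylene end. In the second molecule C2 is a methylene end as well, and C9 carries the formyl group. Which bonds have to change? C3-C2 forms and C5-C9 forms, so a ring of six atoms closes. C7-C4 rises to a double bond, while C3-C7, C4-C5 and C2-C9 each drop to a single bond. As drawn, from left to right, this step is a Diels-Alder reaction. The transition state in the calculation is exo, with formyl as the reference group, and s-cis at the carbonyl group on C9.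

Two questions remain open. How high is the climb to this saddle point? And how much does that figure depend on the level applied to the same geometry? A barrier means nothing until its terms are fixed, so they come before the figure. For what comes, unless the sentence names something else, read every energy as electronic energy at ωB97M-V/def2-TZVP on geometries from B3LYP-D3(BJ)/def2-SVP in the gas phase and every barrier as measured from the separated molecules. On those terms the calculation gives a 19.0 kcal/mol barrier at ωB97M-V/def2-TZVP//B3LYP-D3(BJ)/def2-SVP in the gas phase, in electronic energy, above the separated molecules.

That is one figure from one level, and a sceptic wants to see the others. Level after level on the same structures (the saddle point and the minima on both sides, from B3LYP-D3(BJ)/def2-SVP), the barrier in electronic energy above the separated molecules in the gas phase reads 11.1 kcal/mol at B3LYP-D3(BJ)/def2-SVP, 10.7 kcal/mol at B3LYP-D3(BJ)/6-31G(d), 16.4 kcal/mol at M06-2X/6-311+G(d,p), 18.1 kcal/mol at M06-2X/def2-TZVP and 19.0 kcal/mol at ωB97M-V/def2-TZVP. Each of these can also be held against the level that produced the geometry. Begin with the same functional on another basis set: set against B3LYP-D3(BJ)/def2-SVP, B3LYP-D3(BJ)/6-31G(d)//B3LYP-D3(BJ)/def2-SVP moves the barrier, counted from the separated molecules, by 0.4 kcal/mol: the two values count as about the same; both barriers are in electronic energy in the gas phase. Next, set against B3LYP-D3(BJ)/def2-SVP, M06-2X/6-311+G(d,p)//B3LYP-D3(BJ)/def2-SVP raises the barrier, counted from the separated molecules, by 5.3 kcal/mol; both barriers are in electronic energy in the gas phase. And for the remaining comparison, set against B3LYP-D3(BJ)/def2-SVP, M06-2X/def2-TZVP//B3LYP-D3(BJ)/def2-SVP raises the barrier, counted from the separated molecules, by 7.0 kcal/mol; both barriers are in electronic energy in the gas phase.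

One thing is still unasked: where does the step lead? It ends at the six-membered ring of `CC(=O)O[C@@H]1C=C(C)CC[C@H]1C=O`. The geometry's own level gives a -41.0 kcal/mol reaction energy at B3LYP-D3(BJ)/def2-SVP in the gas phase, in electronic energy, between the minima at the two ends of the path. The home level gives a -43.8 kcal/mol reaction energy at ωB97M-V/def2-TZVP//B3LYP-D3(BJ)/def2-SVP in the gas phase, in electronic energy, between the minima at the two ends of the path.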